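`C[C@H:3]1[C:5](=O)[CH:4]=[C:7]1c1cccc(C(F)(F)F)c1>>C/[CH:3]=[C:7](\c1cccc(C(F)(F)F)c1)[CH:4]=[C:5]=O`

`CC(C)[C:7]1=[CH:4][C:5](=O)[C@H:3]1C>>CC(C)/[C:7]([CH:4]=[C:5]=O)=[CH:3]\C`

Read from left to right, both reactions drawn here are of one class: each is an electrocyclic ring opening of a cyclobutenone to a vinylketene.

The single change between the two structures lies on C7: the 3-(trifluoromethyl)phenyl member carries a benzene ring with a trifluoromethyl group there, and the isopropyl member carries an isopropyl group. Each reactant is a four-membered ring of the carbons C3, C5, C4 and C7. C3 bears a methyl group and a hydrogen and is a stereocentre; C5 is the ketone carbon, with its oxygen outside the ring; C4 bears a hydrogen and is joined to C7 by the ring's double bond. In both members C5-C3 breaks, and no new bond between two atoms forms, so the ring opens. In the same step, C7-C3 rises to a double bond, C4-C7 drops to a single bond, and C5-C4 rises to a double bond. The changed group therefore sits on an atom that keeps its three neighbours: C7 is bonded directly to C3, one end of the breaking bond, and is one atom removed from C5, the other end. Each product is an open chain, with the methyl-bearing C3 at one end, the ketene carbon C5 and its oxygen at the other, and the changed group as a branch on C7.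

The two barriers have the same kind of zero: the reactant at its lowest located minimum; a gap is called only where it is larger than 1.0 kcal/mol; one set of geometries, from B3LYP-D3(BJ)/def2-SVP, serves both levels; the barriers are given in electronic energy, in the gas phase.

The 3-(trifluoromethyl)phenyl member's barrier stands at 26.9 kcal/mol and the isopropyl member's at 28.0 kcal/mol at M06-2X/def2-TZVP; the gap is 1.1 kcal/mol, and the lower barrier is the 3-(trifluoromethyl)phenyl member's.

At ωB97M-V/def2-TZVP, the 3-(trifluoromethyl)phenyl member has a barrier of 27.7 kcal/mol and the isopropyl member one of 28.6 kcal/mol: the two lie 0.9 kcal/mol apart, too close to call.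

Going from M06-2X/def2-TZVP to ωB97M-V/def2-TZVP, the barrier of the 3-(trifluoromethyl)phenyl member moves by +0.8 kcal/mol, that of the isopropyl member by +0.6 kcal/mol; the gap, the isopropyl member's barrier less the 3-(trifluoromethyl)phenyl member's, goes from +1.1 kcal/mol to +0.9 kcal/mol: a move of 0.2 kcal/mol.

Taking the counted pairs of the class together, 350 pairs of 307 reactions, a barrier's move has a median size of 0.8 kcal/mol, a gap's move one of 0.2 kcal/mol, and eight of ten gaps move by no more than 0.4 kcal/mol; where the gap is called at M06-2X/def2-TZVP, in 223 pairs, the order holds at ωB97M-V/def2-TZVP in 205, turns in none and is too close to call in 18; this pair is among those counted.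

If a further pair of this class is in question, carry the gap over from M06-2X/def2-TZVP to ωB97M-V/def2-TZVP unchanged and allow 0.4 kcal/mol, which covers eight cases of ten; a single barrier is another matter: its median move, 0.8 kcal/mol, is at least twice the gap's, 0.2 kcal/mol; the 0.4 kcal/mol comes from the spread of the gaps' moves and says nothing of the error of either level.

This pair's own move of the gap, 0.2 kcal/mol, lies within the 0.4 kcal/mol that covers eight cases of ten; and the order that is called at M06-2X/def2-TZVP cannot be called at ωB97M-V/def2-TZVP.

How often such an estimate holds was counted on some computed cases of the class; for further cases it may hold less often.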